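Which groups sit on the reacting atoms of `N#Cc1cccc(S[C:8]([O:3][CH2:7][CH:4]=[CH2:9])=[S:2])c1>>N#Cc1cccc(S[C:8](=[O:3])[S:2][CH2:9][CH:4]=[CH2:7])c1`? On the left, C8 is a thiocarbonyl carbon. It carries S2 by a double bond and O3 by a single bond, and its third neighbour is a sulfur atom bound to a benzene ring, which has a cyano group meta to that sulfur. O3 bears an allyl group: C7 is the methylene carbon on O3, C4 is the inner carbon with one hydrogen, and C9 is the terminal methylene carbon, joined to C4 by a double bond.

The step drawn here, read from left to right, is a concerted [3,3] rearrangement of an O-allylic thiono compound to the S-allylic thiolo compound.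

Which bonds change between these atoms? S2-C9 forms, so S2 now bears the allyl group through C9, and O3-C7 breaks. C8-O3 rises to a double bond, which makes C8 a carbonyl carbon, and S2-C8 drops to a single bond. In the allyl chain, C7-C4 rises to a double bond, leaving C7 as the terminal methylene carbon, and C4-C9 drops to a single bond.

What ring do the reacting atoms make? At the saddle point, S2, C8, O3, C7, C4 and C9 form a ring of six atoms, in a chair.

Electronic energies in the gas phase, barriers from the reactant at its lowest located minimum; both levels on geometries from B3LYP-D3(BJ)/def2-SVP. At B3LYP/def2-SVP this step's barrier is 26.9 kcal/mol, at B3LYP-D3(BJ)/def2-SVP 23.4 kcal/mol: a move by -3.5 kcal/mol. In its class, 201 steps computed alike, the same change comes to -2.2 kcal/mol in the median and to between -3.5 kcal/mol and -1.0 kcal/mol in eight of ten: this step lies at the lower edge of that span. Take the barrier at B3LYP/def2-SVP of a next step computed alike and add the median of its class; the barrier at B3LYP-D3(BJ)/def2-SVP should lie within 1.3 kcal/mol of that: it held in eight of ten or more of these steps. This step's own barriers, 26.9 kcal/mol at B3LYP/def2-SVP and 23.4 kcal/mol at B3LYP-D3(BJ)/def2-SVP, differ by 3.5 kcal/mol; once the median is added the distance is 1.3 kcal/mol (the sum: 24.7 kcal/mol): within the allowance. This step is itself among the 201 steps counted.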